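`C[C@@:2](c1ccc(F)cc1)([CH3:3])[O:9][CH:8]=[O:1]`

The carbon C2 carries a methyl group, a fluorophenyl ring, a second methyl carbon C3 and the ester oxygen O9. O9 is joined to C8, a formyl carbon that bears the carbonyl oxygen O1 and one hydrogen. The step as drawn is `C[C@@:2](c1ccc(F)cc1)([CH3:3])[O:9][CH:8]=[O:1]>>C[C:2](c1ccc(F)cc1)=[CH2:3].[O:9]=[CH:8][OH:1]`.

As drawn, from left to right, this step is an ester pyrolysis (syn elimination of an acid from a carboxylic or carbonic ester).

Which bonds change? One bond forms and two break: H3-O1 forms, while H3-C3 and C2-O9 break. C3-C2 rises to a double bond, O9-C8 rises to a double bond, and C8-O1 drops to a single bond. The reacting atoms C2, C3, H3, O1, C8 and O9 make a ring of six atoms at the transition state.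

What should this cost? From the structures one would expect positive character to develop at C2 as its bond to O9 breaks. The forecaster reasoned that the alkyl group and the aryl ring on C2 would stabilise that charge. It expected a barrier below that of a simple alkyl acetate. The forecaster argued that one bond pair would be traded for a carbon-carbon double bond plus an oxygen-hydrogen bond. It reasoned that splitting one molecule into two would cost electronic energy. It therefore expected the products to lie above the reactant.

How high is the barrier? What follows is electronic energy at ωB97M-V/def2-TZVP on geometries from B3LYP-D3(BJ)/def2-SVP in the gas phase wherever nothing else is named, with each barrier counted from the reactant at its lowest located minimum. The calculation finds a barrier of 43.8 kcal/mol in electronic energy above the reactant at its lowest located minimum at ωB97M-V/def2-TZVP//B3LYP-D3(BJ)/def2-SVP in the gas phase. On this climb, the blind forecast of 38.0 kcal/mol for the barrier in electronic energy above the reactant at its lowest located minimum at ωB97M-V/def2-TZVP//B3LYP-D3(BJ)/def2-SVP in the gas phase lies 5.8 kcal/mol under the calculated value.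

What happens to that number as the kind of energy changes? Zero-point energy comes first, with a barrier of 39.6 kcal/mol in electronic energy with zero-point energy above the reactant at its lowest located minimum at ωB97M-V/def2-TZVP//B3LYP-D3(BJ)/def2-SVP in the gas phase. Passing to enthalpy gives a barrier of 39.7 kcal/mol in enthalpy above the reactant at its lowest located minimum at ωB97M-V/def2-TZVP//B3LYP-D3(BJ)/def2-SVP in the gas phase. Next comes a barrier of 38.9 kcal/mol in free energy (harmonic, 1 atm) above the reactant at its lowest located minimum at ωB97M-V/def2-TZVP//B3LYP-D3(BJ)/def2-SVP in the gas phase.

The treatment of low modes after Grimme gives each vibration an entropy between that of a harmonic oscillator and that of a free rotor, nearer the rotor the softer the vibration, while zero-point energy and enthalpy stay harmonic. With it the step has a barrier of 39.1 kcal/mol in free energy (low modes after Grimme, 1 atm) above the reactant at its lowest located minimum at ωB97M-V/def2-TZVP//B3LYP-D3(BJ)/def2-SVP in the gas phase. A change of standard state brings a barrier of 38.9 kcal/mol in free energy (harmonic, 1 M) above the reactant at its lowest located minimum at ωB97M-V/def2-TZVP//B3LYP-D3(BJ)/def2-SVP in the gas phase and a barrier of 39.1 kcal/mol in free energy (low modes after Grimme, 1 M) above the reactant at its lowest located minimum at ωB97M-V/def2-TZVP//B3LYP-D3(BJ)/def2-SVP in the gas phase.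

From where is the climb counted? A second starting point gives a barrier of 43.8 kcal/mol in electronic energy above the minimum at the reactant end of the path at ωB97M-V/def2-TZVP//B3LYP-D3(BJ)/def2-SVP in the gas phase.

Where does the step lead? The path has a reaction energy in electronic energy between the minima at the two ends of the path at ωB97M-V/def2-TZVP//B3LYP-D3(BJ)/def2-SVP in the gas phase that comes to 9.1 kcal/mol. It also carries a reaction energy in electronic energy between the minima at the two ends of the path at B3LYP-D3(BJ)/def2-SVP in the gas phase that comes to 7.5 kcal/mol. The step ends with a reaction energy in electronic energy between the separate, relaxed molecules of the two sides at ωB97M-V/def2-TZVP//B3LYP-D3(BJ)/def2-SVP in the gas phase that comes to 16.7 kcal/mol. The blind forecast of 10.0 kcal/mol for the reaction energy in electronic energy between the separate, relaxed molecules of the two sides at ωB97M-V/def2-TZVP//B3LYP-D3(BJ)/def2-SVP in the gas phase lies 6.7 kcal/mol under the calculated value.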